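What has to happen to the bonds in `[H]/[N:1]=[CH:6]/C[C:3](C)([OH:9])[CH:8](C)O>>C[CH:8](O)[CH:6](C[C:3](C)=[O:9])[NH2:1]`, and what barrier comes with it?

Let us take it slowly. C8-C6 and N1-H9 have to be made, and C8-C3 and O9-H9 have to be broken. A class here gathers steps in which the same bonds change; in this step a carbon-carbon bond forms, a hydrogen-nitrogen bond forms, a carbon-carbon bond breaks, a hydrogen-oxygen bond breaks, a carbon-oxygen single bond becomes a double bond and a carbon-nitrogen double bond becomes a single bond; its fellow members are steps that start from one molecule, from a public data set, recomputed here. The sorting looks at the changing bonds and at which of them share an atom, at nothing beyond in the molecule; the members hold up to 10 non-hydrogen atoms.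

The reactant is an open chain with an imine at one end. N1 bears a hydrogen and is double-bonded to C6, and C6 bears a hydrogen and a methylene group. That methylene group links C6 to C3, a tertiary alcohol carbon, which also bears a methyl group, the hydroxyl oxygen O9 with its hydrogen H9, and C8. C8 is a secondary alcohol carbon, with a hydrogen, a methyl group and a hydroxyl group of its own. At the saddle point the reacting atoms C8, C6, N1, H9, O9 and C3 form a ring of six atoms. The product is an open chain with a ketone and an amine. C3-O9 rises to a double bond, and C3 now bears only O9, its methyl group and the methylene group. C6-N1 drops to a single bond, and N1 now bears the former H9 beside its original hydrogen. C6 now bears C8 next to N1, its hydrogen and the methylene group.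

B3LYP-D3(BJ)/def2-SVP for energies, geometries and harmonic frequencies alike, an ideal gas at 298.15 K and 1 atm; in this class one molecule passes through the saddle point, and barriers count from the minimum at the reactant end of the path. To the electronic barrier are added the changes in zero-point energy and thermal enthalpy and the entropy term, which is minus the temperature times the change in entropy. For this step the calculation gives 58.4 kcal/mol in electronic energy and 56.4 kcal/mol in free energy: its correction is -2.0 kcal/mol. 30 steps counted for the class: a median correction of -2.8 kcal/mol, four in five between -4.2 kcal/mol and -1.8 kcal/mol; this step's correction lies inside that range. An estimate for a further step of the class: its electronic barrier with 2.8 kcal/mol taken off, give or take 1.4 kcal/mol; at least four counted steps in five bear that out. Here: 55.6 kcal/mol with the median correction, 56.4 kcal/mol by the calculation: 0.8 kcal/mol apart, inside the margin. B3LYP-D3(BJ)/def2-SVP puts this step's electronic barrier too low: on the same geometries ωB97M-V/def2-TZVP gives 66.7 kcal/mol.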